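`CS(=O)(=O)[C:5]([CH:6]=[CH2:8])=[CH2:1].O=C[CH:4]=[CH2:9]`

Two new bonds have to be made here, C8-C9 and C1-C4, and no bond has to be broken outright. C6-C5 rises to a double bond, while C8-C6, C5-C1 and C9-C4 each drop to a single bond. Can you see the product? The diene `[CH2:8]=[CH:6][C:5](=[CH2:1])S(C)(=O)=O` takes up its partner `[CH2:9]=[CH:4]C=O`, and a six-membered ring closes through C1, C5, C6, C8, C9 and C4.

Now make one change. Replace the methylsulfonyl group on C5 of that diene by a chlorine atom, which gives `[CH2:8]=[CH:6][C:5](=[CH2:1])Cl`, and leave the partner alone. Where does the change sit? On C5, which forms no new bond of its own. C5 stands next to C1, one end of the diene, and two bonds from C8, the other end. Both of those atoms take on a new bond.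

Here are the questions to carry along. What does the change do to the barrier? Does it touch C1-C4, beside the group? Does it reach C8-C9 as well? Where does the step end in each case?

Before any energy, you need the convention: barriers are counted from the separated molecules; unless something else is named they are given in electronic energy, in the gas phase, at ωB97M-V/def2-TZVP//B3LYP-D3(BJ)/def2-SVP. In the calculation, going from the methylsulfonyl member to the chloro member raises the barrier in electronic energy above the separated molecules at ωB97M-V/def2-TZVP//B3LYP-D3(BJ)/def2-SVP in the gas phase by 3.6 kcal/mol, from 14.3 kcal/mol to 17.9 kcal/mol.

Turn now to the two transition states, and keep one definition in hand: the bond orders are of Wiberg's kind, in the IAO basis, at B3LYP-D3(BJ)/def2-SVP. Start beside the group. How long is C1-C4 at each saddle point? C1-C4 at the transition state of the methylsulfonyl member, 2.44 Å, is shorter than that bond at the transition state of the chloro member, 2.51 Å. And how far has that bond come? The share of its change in bond order that C1-C4 has made at the transition state of the methylsulfonyl member, 26%, and that at the transition state of the chloro member, 25%, are about the same.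

Now walk along the diene to C8-C9, two bonds from C5. What is its length in each member? C8-C9 at the transition state of the methylsulfonyl member, 2.16 Å, is longer than that bond at the transition state of the chloro member, 2.08 Å. What share of its change has it made? The share of its change in bond order that C8-C9 has made at the transition state of the methylsulfonyl member, 38%, is smaller than that at the transition state of the chloro member, 44%.

Now hold the two new bonds of one member against each other. C1-C4 at the transition state of the methylsulfonyl member, 2.44 Å, is longer than C8-C9, 2.16 Å. Then the other member: C1-C4 at the transition state of the chloro member, 2.51 Å, is longer than C8-C9, 2.08 Å, and C8-C9 is further along than C1-C4 at the transition state of the chloro member.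

How does each transition state lie between the reactants and the product? The transition state is early in both members. And where does the step end? The calculation has it that the reaction energy in electronic energy between the separate, relaxed molecules of the two sides at ωB97M-V/def2-TZVP//B3LYP-D3(BJ)/def2-SVP in the gas phase for the chloro member, -46.6 kcal/mol, is higher than that for the methylsulfonyl member, -50.5 kcal/mol.

One question remains. Does the barrier go along with the C1-C4 distance at the transition state?

In this pair the lower barrier in electronic energy above the separated molecules at ωB97M-V/def2-TZVP//B3LYP-D3(BJ)/def2-SVP in the gas phase goes with the shorter C1-C4 distance at the transition state.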